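The ring in which the bonds change holds six atoms, and the reaction as drawn names them: `CO[C:4]1=[CH:1]C[CH:7]=[CH:9]1.FC(F)[CH:6]=[O:3]>>CO[C:4]1=[CH:9][C@@H:7]2C[C@H:1]1[C@@H:6](C(F)F)[O:3]2`. The step drawn here, read from left to right, is a hetero-Diels-Alder reaction of a diene with a heterodienophile. Four of the six atoms, C1, C4, C9 and C7, belong to the diene, which carries a methoxy group on C4 and has a methylene carbon linking C1 to C7. The other two, C6 and O3, are the carbonyl carbon and oxygen of the aldehyde, and C6 bears the difluoromethyl group. Reading across the arrow, C1-C6 forms and C7-O3 forms. C4-C9 rises to a double bond, while C1-C4, C9-C7 and C6-O3 each drop to a single bond. The saddle point treated here is the exo transition state.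

How high does that saddle point stand, and what exactly is meant by its height? Does one number serve, or does the answer move with the kind of energy quoted?

For the discussion that comes next, unless the sentence names something else, read every energy as electronic energy at ωB97M-V/def2-TZVP on geometries from B3LYP-D3(BJ)/def2-SVP in the gas phase and every barrier as measured from the separated molecules. On that footing the calculation finds a barrier that comes to 9.0 kcal/mol in electronic energy above the separated molecules at ωB97M-V/def2-TZVP//B3LYP-D3(BJ)/def2-SVP in the gas phase. Zero-point energy is the next term to enter, and the saddle point then carries a barrier that comes to 11.7 kcal/mol in electronic energy with zero-point energy above the separated molecules at ωB97M-V/def2-TZVP//B3LYP-D3(BJ)/def2-SVP in the gas phase. Counted on the geometry-level energies instead, at B3LYP-D3(BJ)/def2-SVP in the gas phase, electronic energy with zero-point energy in place of electronic energy raises the barrier, counted from the separated molecules, by 2.7 kcal/mol. Enthalpy is the next kind in the sequence, with a barrier that comes to 10.7 kcal/mol in enthalpy above the separated molecules at ωB97M-V/def2-TZVP//B3LYP-D3(BJ)/def2-SVP in the gas phase. On the geometry-level energies again, at B3LYP-D3(BJ)/def2-SVP in the gas phase, enthalpy in place of electronic energy raises the barrier, counted from the separated molecules, by 1.7 kcal/mol.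

The free energy of activation is the difference in Gibbs free energy between the transition state and the reactants in their standard state, the quantity that enters the rate constant of transition state theory. The opening free-energy figure is a barrier that comes to 25.6 kcal/mol in free energy (harmonic, 1 atm) above the separated molecules at ωB97M-V/def2-TZVP//B3LYP-D3(BJ)/def2-SVP in the gas phase. Treating the low modes differently brings a barrier that comes to 25.8 kcal/mol in free energy (low modes after Grimme, 1 atm) above the separated molecules at ωB97M-V/def2-TZVP//B3LYP-D3(BJ)/def2-SVP in the gas phase. The standard state is the last setting to change, and the harmonic figure becomes a barrier that comes to 23.7 kcal/mol in free energy (harmonic, 1 M) above the separated molecules at ωB97M-V/def2-TZVP//B3LYP-D3(BJ)/def2-SVP in the gas phase. The figure with the Grimme treatment becomes a barrier that comes to 23.9 kcal/mol in free energy (low modes after Grimme, 1 M) above the separated molecules at ωB97M-V/def2-TZVP//B3LYP-D3(BJ)/def2-SVP in the gas phase. On the geometry-level energies, at B3LYP-D3(BJ)/def2-SVP in the gas phase, free energy (low modes after Grimme, 1 M) in place of electronic energy raises the barrier, counted from the separated molecules, by 14.9 kcal/mol.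

Where does the path lead once the saddle point is passed? Beyond it stands the bicyclic product, `CO[C:4]1=[CH:9][C@@H:7]2C[C@H:1]1[C@@H:6](C(F)F)[O:3]2`, in which O3 links C6 to C7. The step has a reaction energy of -11.0 kcal/mol in electronic energy between the minima at the two ends of the path at ωB97M-V/def2-TZVP//B3LYP-D3(BJ)/def2-SVP in the gas phase. The calculation also gives a reaction energy of -6.0 kcal/mol in electronic energy between the minima at the two ends of the path at B3LYP-D3(BJ)/def2-SVP in the gas phase.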